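Which groups sit on or next to the reacting atoms in `FC(F)(F)[C:7]#[N+:5][S-:8].C[C:6](c1cccnc1)=[CH2:4]>>C[C@:6]1(c2cccnc2)[C:7](C(F)(F)F)=[N:5][S:8][CH2:4]1`?

As drawn, from left to right, this step is a 1,3-dipolar cycloaddition of a nitrile sulfide to an alkene.

The nitrile sulfide offers a chain of three atoms, C7, N5 and S8. C7 is triple-bonded to N5 and carries a trifluoromethyl group, whose three fluorines stand one atom away from the reacting carbon. N5 bears a formal positive charge. S8 is the terminal atom and bears a formal negative charge.

What does the alkene bring? Its double bond is C6-C4. C6 carries a methyl group and a pyridine ring, and one ring carbon stands between the point of attachment and the ring nitrogen. C4 is a methylene end with two hydrogens.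

Which end meets which? Two bonds form. C7-C6 joins the carbon end of the nitrile sulfide to the substituted alkene carbon, and S8-C4 joins the sulfur end to the methylene end.

What is gone on the product side? No bond breaks as drawn. C6-C4 drops to a single bond. C7-N5, drawn triple in the nitrile sulfide, is drawn double in the product. The formal charges on N5 and S8 are absent there.

What stands on the product side? The two molecules have become one neutral molecule, built on a five-membered ring of one sulfur, one nitrogen and three carbons.

C6 is a quaternary stereocentre in that product, drawn as one configuration.

In this class two molecules become one; both reaction energies are taken between the separate, relaxed molecules of the two sides, the reactant side's energy being taken off the product side's; everything here is at B3LYP-D3(BJ)/def2-SVP in the gas phase, the geometries and harmonic frequencies too; each species counts as an ideal gas at 1 atm, 298.15 K. The electronic reaction energy of this step, -49.5 kcal/mol, becomes -30.8 kcal/mol in free energy: the correction amounts to +18.7 kcal/mol. By itself the entropy term is +16.3 kcal/mol: of two molecules' translation and rotation only one molecule's is left in the product; the remaining +2.4 kcal/mol of the correction comes from zero-point energy and thermal enthalpy. Leaving the class aside and counting all 22,021 computed steps in which two molecules become one, none larger than 28 non-hydrogen atoms, the median correction is +18.1 kcal/mol, four in five from +16.1 kcal/mol to +19.7 kcal/mol; so a step of no known class is estimated by its electronic reaction energy plus 18.1 kcal/mol, with 2.0 kcal/mol as the margin. That count is mostly of cycloadditions, though, and a whole class of any kind can lie outside its margin, often at about 15 kcal/mol. Among 792 counted steps of this class the median correction is +17.5 kcal/mol; +16.2 kcal/mol to +18.8 kcal/mol holds four in five; the step told here stands inside that range. The class's rule gives a further step's reaction energy in free energy as its electronic reaction energy plus 17.5 kcal/mol, give or take 1.3 kcal/mol (how far that range reaches from its median); both margins are on the correction between the two kinds of energy, neither on the level's own error. This step by the coarser rule: -31.4 kcal/mol, against -30.8 kcal/mol from the calculation, a gap of 0.6 kcal/mol, inside that rule's margin of 2.0 kcal/mol. With the class known, -49.5 kcal/mol plus 17.5 kcal/mol comes to -32.0 kcal/mol, which leaves 1.2 kcal/mol to the computed -30.8 kcal/mol, inside the class's margin of 1.3 kcal/mol; the nearer estimate is the coarser one. On the same geometries the more reliable ωB97M-V/def2-TZVP gives this step an electronic reaction energy of -59.2 kcal/mol.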